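Look at what is drawn on the board: the diene `Cl/[CH:8]=[CH:6]/[CH:2]=[CH2:5]` and the dienophile `C/[CH:9]=[CH:7]/C=O`. Which groups sit on the reacting atoms? A chlorine sits on C8, at one end of the diene, and C5 at the other end is a methylene end. C6 and C2 are the two inner carbons of the diene. On the dienophile, C9 carries a methyl group and C7 carries a formyl group.

So where is the fork? Each path makes two new bonds, and you can join the ends in two ways. Here is the ortho way, drawn for the exo ortho path: `Cl/[CH:8]=[CH:6]/[CH:2]=[CH2:5].C/[CH:9]=[CH:7]/C=O>>C[C@@H:9]1[CH2:5][CH:2]=[CH:6][C@H:8](Cl)[C@H:7]1C=O`. C5-C9 forms and C8-C7 forms, and the carbon bearing chlorine ends up bonded to the carbon bearing the formyl group. And here is the meta way, drawn for the exo meta path: `Cl/[CH:8]=[CH:6]/[CH:2]=[CH2:5].C/[CH:9]=[CH:7]/C=O>>C[C@H:9]1[C@@H:8](Cl)[CH:6]=[CH:2][CH2:5][C@@H:7]1C=O`. Now C5-C7 forms and C8-C9 forms, and the carbon bearing chlorine ends up bonded to the carbon bearing the methyl group. In all four paths, C2-C6 rises to a double bond, while C5-C2, C6-C8 and C9-C7 each drop to a single bond. Each way of joining comes in two shapes: in endo the formyl group points towards the diene's two inner carbons, in exo away from them. That gives you four paths: exo ortho, exo meta, endo ortho and endo meta.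

What would one expect from the structures alone? The forecaster reasoned that the chlorine on C8 would donate lone-pair density into the diene and make C5 the nucleophilic end. It reasoned that the formyl group would make C9 the electrophilic end of the dienophile. Joining C5 to C9 and C8 to C7 should then pair those two ends, and the meta paths should pair ill-suited ends at a cost in barrier. The forecaster thought that endo would lie below exo within each way of joining, with a gap smaller than the one between ortho and meta. The forecaster expected that the barriers would rise from endo ortho through exo ortho and endo meta to exo meta.

Now the calculation: what follows is electronic energy at ωB97M-V/def2-TZVP on geometries from B3LYP-D3(BJ)/def2-SVP in the gas phase, with each barrier counted from the separated molecules, wherever nothing else is named. The blind forecast that the barriers would rise in the order the endo ortho path, the exo ortho path, the endo meta path and the exo meta path stays open: the calculation does not settle it: in rising order of the barrier in electronic energy above the separated molecules at ωB97M-V/def2-TZVP//B3LYP-D3(BJ)/def2-SVP in the gas phase: the endo ortho path, 18.6 kcal/mol, and the exo meta path, 18.9 kcal/mol, and the exo ortho path, 19.0 kcal/mol, and the endo meta path, 19.5 kcal/mol, about the same.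

Take the endo ortho path and the exo meta path side by side. The endo ortho path and the exo meta path lie too close to name a winner. In the calculation, the barrier in electronic energy above the separated molecules at ωB97M-V/def2-TZVP//B3LYP-D3(BJ)/def2-SVP in the gas phase of the endo ortho path and that of the exo meta path lie 0.3 kcal/mol apart, which counts as about the same. For the two ortho paths, the barrier in electronic energy above the separated molecules at ωB97M-V/def2-TZVP//B3LYP-D3(BJ)/def2-SVP in the gas phase of the exo ortho path and that of the endo ortho path lie 0.4 kcal/mol apart, which counts as about the same. Over the four paths you have a range of 0.9 kcal/mol between the lowest and the highest value of the barrier in electronic energy above the separated molecules at ωB97M-V/def2-TZVP//B3LYP-D3(BJ)/def2-SVP in the gas phase in the series.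

How far have the bonds come at the transition states? One convention for what comes next: by bond order is meant the Wiberg bond order in the IAO basis, by charge the IAO charge, at B3LYP-D3(BJ)/def2-SVP. The transition state is early in all four paths. Take the exo ortho path: C5-C9 stands at 47% of its change in bond order at the transition state of the exo ortho path, and C8-C7 stands at 25% of its change in bond order. Which bond is out in front there? C5-C9 is further along than C8-C7 at the transition state of the exo ortho path. In the endo ortho path, C5-C9 stands at 48% of its change in bond order at the transition state of the endo ortho path, and C8-C7 stands at 22% of its change in bond order. C5-C9 is further along than C8-C7 at the transition state of the endo ortho path. Now the meta paths, where the bonds to watch are C5-C7 and C8-C9. In the exo meta path, C5-C7 stands at 30% of its change in bond order at the transition state of the exo meta path, and C8-C9 stands at 43% of its change in bond order. In the endo meta path, C5-C7 stands at 30% of its change in bond order at the transition state of the endo meta path, and C8-C9 stands at 42% of its change in bond order.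

What do the reactions leave you with? The ortho paths give `C[C@@H]1CC=C[C@H](Cl)[C@H]1C=O` by exo and `C[C@H]1CC=C[C@H](Cl)[C@@H]1C=O` by endo, and the meta paths give `C[C@H]1[C@@H](Cl)C=CC[C@@H]1C=O` by exo and `C[C@H]1[C@H](C=O)CC=C[C@@H]1Cl` by endo. Each is a six-membered carbon ring. How do the four reaction energies compare? In rising order of the reaction energy in electronic energy between the separate, relaxed molecules of the two sides at ωB97M-V/def2-TZVP//B3LYP-D3(BJ)/def2-SVP in the gas phase: the endo meta path, -42.9 kcal/mol, and the exo meta path, -42.8 kcal/mol, about the same; the exo ortho path, -41.7 kcal/mol, and the endo ortho path, -41.6 kcal/mol, about the same.

One more view of the same barriers: the level used for the geometries. The exo ortho path has an 11.6 kcal/mol barrier in electronic energy above the separated molecules at B3LYP-D3(BJ)/def2-SVP in the gas phase on the exo ortho path. The exo meta path comes to an 11.9 kcal/mol barrier in electronic energy above the separated molecules at B3LYP-D3(BJ)/def2-SVP in the gas phase on the exo meta path. The endo ortho path shows an 11.4 kcal/mol barrier in electronic energy above the separated molecules at B3LYP-D3(BJ)/def2-SVP in the gas phase on the endo ortho path. The endo meta path has a 12.4 kcal/mol barrier in electronic energy above the separated molecules at B3LYP-D3(BJ)/def2-SVP in the gas phase on the endo meta path.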